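Question: which bonds have to be made and broken, named by their atom labels, in the step `[F:8][C:6][F:7].CC(C)(c1ccc(C(F)(F)F)cc1)[C:3]#[CH:9]>>CC(C)(c1ccc(C(F)(F)F)cc1)[C:3]1=[CH:9][C@@:6]1([F:8])[F:7]`, and what does each reacting atom carry as drawn? As drawn, from left to right, this step is an addition of a singlet carbene to an alkyne (a cyclopropene forms).

Two bonds have to be made, C6-C9 and C6-C3, and both of them start from the same carbon atom. No drawn bond breaks, and C9-C3 drops from a triple bond to a double bond. The carbene `[F:8][C:6][F:7]` is a single carbon, C6, with two fluorine atoms, F7 and F8. C6 carries two bonds, both to fluorine, and no formal charge. The alkyne `[CH:9]#[C:3]C(C)(C)c1ccc(C(F)(F)F)cc1` is terminal, and its triple bond runs between C3 and C9. Each of these two carbons has one further neighbour. On C9 that neighbour is a hydrogen atom. On C3 it is a quaternary carbon, which carries two methyl groups and a benzene ring. That ring holds a trifluoromethyl group para to the quaternary carbon. The two methyl groups, the benzene ring and the trifluoromethyl group are drawn unchanged on both sides of the arrow. The two reactants join one to one, and no atom leaves. The product `CC(C)([C:3]1=[CH:9][C:6]1([F:8])[F:7])c1ccc(C(F)(F)F)cc1` holds a new three-membered ring of C3, C9 and C6, with the double bond inside the ring and C6 as a four-bonded ring carbon that bears both fluorine atoms.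

Gas phase, electronic energies, barriers from the separated molecules; the geometries come from B3LYP-D3(BJ)/def2-SVP. From B3LYP-D3(BJ)/def2-SVP to B3LYP-D3(BJ)/def2-TZVP this step's barrier goes from 4.1 kcal/mol to 7.6 kcal/mol: by +3.5 kcal/mol. The class's own record, 30 steps computed alike: a median move of +2.9 kcal/mol, eight of ten from +2.3 kcal/mol to +3.5 kcal/mol: this step lies at the upper edge of that span. What to allow for on a next step of this class computed alike: 0.6 kcal/mol around the barrier at B3LYP-D3(BJ)/def2-SVP with the class's median added, as in eight of ten or more of these steps. On this step itself 4.1 kcal/mol with the median added gives 7.0 kcal/mol, 0.6 kcal/mol from the 7.6 kcal/mol at B3LYP-D3(BJ)/def2-TZVP: within that allowance; without the median added the miss is 3.5 kcal/mol; this step is itself among the 30 steps counted.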